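Could you walk me through what happens when this amine borane meets this aldehyde?

Gladly. Let us start from the drawing: `COC[NH2+:6][BH3-:7].C[C@@H](C(F)(F)F)[CH:1]=[O:2]>>COC[NH:6][BH2:7].C[C@@H](C(F)(F)F)[CH2:1][OH:2]`. On the left, N6 carries a formal positive charge and holds H6, a second hydrogen, a methoxymethyl group and B7. B7 carries the formal negative charge and holds H7 and two further hydrogens. In the other molecule, C1 is the carbonyl carbon, double-bonded to O2 and carrying one hydrogen of its own. Next to C1 stands a carbon bearing a methyl group, a trifluoromethyl group and a hydrogen. The methoxymethyl group and the trifluoromethyl group stay as they are on both sides of the drawing.

Now compare the right-hand side. The former H6 stands on O2 and the former H7 on C1, so the aldehyde has become an alcohol, and C1 now carries two hydrogens. The two moving hydrogens start on neighbouring atoms of one molecule, H6 on nitrogen and H7 on boron, and they end on neighbouring atoms of the other. The formal charges are gone from the right-hand side.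

The step drawn here, read from left to right, is a transfer of two hydrogens from an amine borane to a carbonyl group.

In the drawing, H6-O2 and H7-C1 form, and H6-N6 and B7-H7 break. Alongside them, C1-O2 drops to a single bond.

We need two conventions for the walk along the path. What follows is electronic energy at B3LYP-D3(BJ)/def2-SVP in the gas phase, with each barrier counted from the complex of the two partners, wherever nothing else is named. By bond order is meant the Wiberg bond order in the IAO basis, by charge the IAO charge.

Look now at the four bonds around H6 and H7: the point at 24% of the stretch of the path in which the bonds change has an electronic energy at B3LYP-D3(BJ)/def2-SVP in the gas phase of 5.5 kcal/mol above the complex of the two partners, with 1.61 Å for H6-O2 (bond order 0.12), 1.71 Å for H7-C1 (0.18), 1.05 Å for H6-N6 (0.76), 1.26 Å for B7-H7 (0.76).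

Where does the transition state lie on this stretch? The transition state is reached at 42% of the stretch of the path in which the bonds change.

How high is that saddle point? The calculation gives a barrier of 7.6 kcal/mol above the complex of the two partners, in electronic energy at B3LYP-D3(BJ)/def2-SVP in the gas phase. Beside it stands a barrier of 12.2 kcal/mol above the complex of the two partners, in electronic energy at ωB97M-V/def2-TZVP//B3LYP-D3(BJ)/def2-SVP in the gas phase.

Is this transition state early or late? At the transition state the four forming and breaking bonds stand, on average, at 37% of their change in bond order; under 40% counts as early and over 60% as late, so it is early; the per cent of the stretch measures something else, the place on the way.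

As for the course of the change, along the path the bonds change in one stage.

Now follow H6 onto O2 and H7 onto C1: the point at 98% of the stretch of the path in which the bonds change has an electronic energy at B3LYP-D3(BJ)/def2-SVP in the gas phase of 12.1 kcal/mol below the complex of the two partners, with 0.98 Å for H6-O2 (bond order 0.79), 1.11 Å for H7-C1 (0.89), 1.88 Å for H6-N6 (0.08), 1.94 Å for B7-H7 (0.06). The path goes on beyond the point at 98% of that stretch: the energy there is still 13.7 kcal/mol above the minimum at the product end of the path. The whole step comes out with a -25.8 kcal/mol reaction energy between the minima at the two ends of the path, in electronic energy at B3LYP-D3(BJ)/def2-SVP in the gas phase.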